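Bonds to make and break in `C/C(c1ccccn1)=[C:2]1\[CH2:5][C:4](=O)[O:1]1>>CC(c1ccccn1)=[C:2]=[CH2:5].O=[C:4]=[O:1]`: C5-C4 and O1-C2 break.

The step drawn here, read from left to right, is a loss of carbon dioxide from a 4-alkylidene beta-lactone to an allene.

The reactant has a four-membered ring of O1, C2, C5 and C4. O1 is the ring oxygen, bonded to C2 and C4. C4 is the carbonyl carbon, carrying a further oxygen by a double bond outside the ring. C5 is a methylene carbon between C4 and C2. C2 carries no hydrogen and is double-bonded to a carbon outside the ring; that carbon bears a methyl group and a pyridine ring, attached through the pyridine carbon next to the nitrogen. C5-C2 rises to a double bond. C2 is then the central carbon of the allene, double-bonded to C5, now a methylene end, and to the carbon bearing the methyl and pyridine groups. C4-O1 rises to a double bond as well. In the second product C4 carries O1 and the former carbonyl oxygen, each by a double bond.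

Barriers are told in electronic energy, at B3LYP-D3(BJ)/def2-SVP; the zero of every barrier is the reactant at its lowest located minimum; a solvent model enters by single points alone, on the geometries optimised in the gas phase. This step's barrier stands at 47.8 kcal/mol in the gas phase and at 45.4 kcal/mol in a conductor-like polarizable continuum model of acetonitrile, and the shift is -2.4 kcal/mol. Across the 60 steps counted in this class, the shift of the barrier has -2.1 kcal/mol as its median and -3.6 kcal/mol to -0.5 kcal/mol as the span of eight in ten; this step is one of the counted; it lies within that span. For a further step that belongs to this class, the barrier in the gas phase less 2.1 kcal/mol serves as the estimate of the one in the conductor-like model of acetonitrile; the margin on that is 1.6 kcal/mol (so far does the span reach from its median); such a margin leaves the continuum model's own error aside; at 1.6 kcal/mol the margin is over half of the median's 2.1 kcal/mol: the rule says which way the barrier shifts rather than how far. On the present step 47.8 kcal/mol less 2.1 kcal/mol comes out at 45.7 kcal/mol; computed in the conductor-like model of acetonitrile, the barrier is 45.4 kcal/mol; the gap, 0.3 kcal/mol, lies inside the margin; the barrier in the gas phase, left as it is, lies 2.4 kcal/mol from the value computed in the conductor-like model of acetonitrile.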